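Before any number is trusted, it pays to look at what is drawn. The diene `CC[c:9]1[cH:5][cH:6][cH:4]o1` is a five-membered ring with one oxygen, and the two carbons next to that oxygen are C9 and C4. C9 bears an ethyl group; C4 bears only hydrogen. Between them on the carbon side lie C5 and C6. The partner `[CH2:8]=[CH:2]C=O` has a carbon-carbon double bond, C8-C2, with the aldehyde group on C2 and an unsubstituted methylene end at C8.

What has to happen to reach `CC[C@@:9]12[CH:5]=[CH:6][C@@H:4](O1)[C@H:2](C=O)[CH2:8]2`? Two bonds form: C9-C8 closes between the ethyl-bearing carbon and the methylene end, and C4-C2 closes between the unsubstituted ring carbon and the carbon that carries the aldehyde. C9-C5 drops to a single bond, C6-C4 drops to a single bond and C8-C2 drops to a single bond, while C5-C6 rises to a double bond. At the saddle point the reacting atoms form a ring of six atoms, in the endo arrangement with the aldehyde partner s-cis. The geometry was found at B3LYP-D3(BJ)/def2-SVP in the gas phase; every other level named below is a single point on the structures optimised there.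

A sceptic now asks two things. How high is the barrier? And by how much does the answer depend on the level that is asked?

A convention is needed before any energy: what follows is electronic energy at B3LYP-D3(BJ)/def2-SVP in the gas phase wherever nothing else is named, with each barrier counted from the separated molecules.

What does the dispersion term contribute within the geometry's own level? In the calculation, at B3LYP-D3(BJ)/def2-SVP, in electronic energy, the D3(BJ) dispersion term lowers the barrier, counted from the separated molecules, by 9.0 kcal/mol.

What does a change of level do to the same climb? For the first of the three, going from B3LYP-D3(BJ)/def2-SVP to M06-2X/6-311+G(d,p)//B3LYP-D3(BJ)/def2-SVP, in electronic energy in the gas phase, raises the barrier, counted from the separated molecules, by 2.5 kcal/mol. With the other basis set on that functional, going from B3LYP-D3(BJ)/def2-SVP to M06-2X/def2-TZVP//B3LYP-D3(BJ)/def2-SVP, in electronic energy in the gas phase, raises the barrier, counted from the separated molecules, by 4.5 kcal/mol. For the remaining level, going from B3LYP-D3(BJ)/def2-SVP to ωB97X-D/def2-TZVP//B3LYP-D3(BJ)/def2-SVP, in electronic energy in the gas phase, raises the barrier, counted from the separated molecules, by 6.1 kcal/mol.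

With the shifts known, what are the barriers themselves? Computed side by side, with the saddle point and the minima on both sides kept as optimised at B3LYP-D3(BJ)/def2-SVP, the barrier in electronic energy above the separated molecules in the gas phase comes to 12.4 kcal/mol at B3LYP-D3(BJ)/def2-SVP, 21.4 kcal/mol at B3LYP/def2-SVP, 15.0 kcal/mol at M06-2X/6-311+G(d,p), 17.0 kcal/mol at M06-2X/def2-TZVP and 18.5 kcal/mol at ωB97X-D/def2-TZVP.

What remains to be asked is where the product lies relative to the two starting molecules. The geometry's own level yields a reaction energy of -8.2 kcal/mol in electronic energy between the separate, relaxed molecules of the two sides at B3LYP-D3(BJ)/def2-SVP in the gas phase. Leaving the dispersion term out, one finds a reaction energy of 0.3 kcal/mol in electronic energy between the separate, relaxed molecules of the two sides at B3LYP/def2-SVP//B3LYP-D3(BJ)/def2-SVP in the gas phase. Next comes a reaction energy of -11.6 kcal/mol in electronic energy between the separate, relaxed molecules of the two sides at M06-2X/6-311+G(d,p)//B3LYP-D3(BJ)/def2-SVP in the gas phase. The same question put again returns a reaction energy of -9.1 kcal/mol in electronic energy between the separate, relaxed molecules of the two sides at M06-2X/def2-TZVP//B3LYP-D3(BJ)/def2-SVP in the gas phase. The final single point has a reaction energy of -9.6 kcal/mol in electronic energy between the separate, relaxed molecules of the two sides at ωB97X-D/def2-TZVP//B3LYP-D3(BJ)/def2-SVP in the gas phase.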